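In the drawn reaction `C/[N+:7]([CH2-:4])=[CH:2]/[C:3](C)=O.COCC[C:9]#[CH:6]>>COCC[C:9]1=[CH:6][C@H:2]([C:3](C)=O)[N:7](C)[CH2:4]1`, an acetyl group, joined through C3, stands on C2 of the ylide and a methyl group on N7, which lies between C2 and the unsubstituted methylene carbon C4; on the alkyne, a methoxyethyl chain stands on C9 and a hydrogen on the terminal carbon C6. The step drawn here, read from left to right, is a 1,3-dipolar cycloaddition of an azomethine ylide to an alkyne. The ylide `[CH2-:4]/[N+:7](C)=[CH:2]\[C:3](C)=O` has a formal positive charge on N7, a formal negative charge on C4 and a double bond from N7 to C2, and C2 carries one hydrogen. The alkyne `[CH:6]#[C:9]CCOC` has a triple bond between C6 and C9. Two bonds form between the molecules: C2-C6 joins the ylide's acetyl-bearing carbon to the terminal alkyne carbon, and C4-C9 joins the methylene carbon to the chain-bearing alkyne carbon. The product `COCC[C:9]1=[CH:6][C@H:2]([C:3](C)=O)[N:7](C)[CH2:4]1` holds a new five-membered ring of N7, C2, C6, C9 and C4, in which C6-C9 is a double bond, N7-C2 is a single bond, C2 is a stereocentre and N7 is neutral. Geometries from B3LYP-D3(BJ)/def2-SVP; on them electronic energies in the gas phase, barriers from the separated molecules. Between B3LYP-D3(BJ)/def2-SVP and B3LYP-D3(BJ)/def2-TZVP this step's barrier moves by +4.2 kcal/mol: from 4.1 kcal/mol to 8.3 kcal/mol. In its class 209 steps are computed alike, median move +2.9 kcal/mol; between +2.3 kcal/mol and +3.4 kcal/mol fall eight of ten moves: this step lies over the upper end of that span. With the median of the class added, the barrier at B3LYP-D3(BJ)/def2-SVP met the one at B3LYP-D3(BJ)/def2-TZVP within 0.6 kcal/mol in eight of ten or more of the counted steps; the same sum and allowance serve for a next step computed alike. With nothing added this step's barriers at B3LYP-D3(BJ)/def2-SVP and at B3LYP-D3(BJ)/def2-TZVP lie 4.2 kcal/mol apart; after the median is added the sum, 7.0 kcal/mol, stands 1.3 kcal/mol away, outside the allowance. This step is one of the 209 steps counted.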